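The starting structure `C[C@:1]1([Si](C)(C)C)[CH:6]=[CH:4][C:7]1=O` is a cyclobutenone, a ketone in a four-membered ring. Two groups sit on C1: a methyl group and a trimethylsilyl group. C1 carries no hydrogen, and its ring neighbours are C6 and the carbonyl carbon C7. C6 and C4 each bear one hydrogen and share the drawn ring double bond, and C4 is bonded to C7.

Opening the ring gives the reaction as drawn for the E-alkene path, `C[Si](C)(C)[C@@:1]1(C)[CH:6]=[CH:4][C:7]1=O>>C[Si](C)(C)/[C:1](C)=[CH:6]/[CH:4]=[C:7]=O`, and for the Z-alkene path, `C[Si](C)(C)[C@:1]1(C)[CH:6]=[CH:4][C:7]1=O>>C[Si](C)(C)/[C:1](C)=[CH:6]\[CH:4]=[C:7]=O`. The reactants in these two drawings are mirror images, but either enantiomer can take either path. C7-C1 breaks on both paths. C6-C1 rises to a double bond, C7-C4 rises to a double bond, and C4-C6 drops to a single bond, leaving a ketene at C7. The bonds that change are thus shared, and the paths go by the name of the alkene they draw. On the E-alkene path the trimethylsilyl group stands trans to C4 across C6-C1, with the methyl group cis to C4. On the Z-alkene path the two groups have changed places.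

The forecaster reasoned that the two groups on C1 would rotate in opposite senses as the ring opened, one outward and one inward toward the forming ketene chain. It reasoned that the E-alkene path would send the trimethylsilyl group outward, and that the Z-alkene path would send it inward. The forecaster argued that a filled carbon-silicon bond turned inward would overlap with the filled breaking bond and the carbonyl end of the ketene, and that this would destabilise the transition state. The forecaster thought that the same bond turned outward would mix with the antibonding orbital of the breaking bond. The forecaster judged that a methyl group would tolerate the inward position far better. The forecaster expected that the E-alkene path would have the lower barrier, and it guessed a size for the gap.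

What follows is electronic energy at ωB97M-V/def2-TZVP on geometries from B3LYP-D3(BJ)/def2-SVP in the gas phase wherever nothing else is named, with each barrier counted from the reactant at its lowest located minimum. Now the order of the two paths. The blind forecast that the E-alkene path would have the lower barrier does not hold: the barrier in electronic energy above the reactant at its lowest located minimum at ωB97M-V/def2-TZVP//B3LYP-D3(BJ)/def2-SVP in the gas phase on the E-alkene path, 32.2 kcal/mol, is higher than that on the Z-alkene path, 23.6 kcal/mol. The blind forecast of 3.5 kcal/mol for the gap by which the E-alkene path would lie below the other, both barriers taken in electronic energy above the reactant at its lowest located minimum at ωB97M-V/def2-TZVP//B3LYP-D3(BJ)/def2-SVP in the gas phase, came out 12.1 kcal/mol too large.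

Stated for the pair, the barrier in electronic energy above the reactant at its lowest located minimum at ωB97M-V/def2-TZVP//B3LYP-D3(BJ)/def2-SVP in the gas phase of the E-alkene path lies 8.6 kcal/mol above that of the Z-alkene path. The Z-alkene path is favoured over the E-alkene path, of the paths computed.

What separates the two saddle points at the bond that breaks? By bond order is meant the Wiberg bond order in the IAO basis, at B3LYP-D3(BJ)/def2-SVP. At C7-C1, the two paths are about the same in the C7-C1 distance and the share of its change in bond order that C7-C1 has made, all at the transition state. The transition state is central in both paths. The drawn difference between the paths remains the placing of the trimethylsilyl group and the methyl group on C1.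

The two products carry that difference across C6-C1. For the two sides of each path, the reaction energy in electronic energy between the separate, relaxed molecules of the two sides at ωB97M-V/def2-TZVP//B3LYP-D3(BJ)/def2-SVP in the gas phase on the E-alkene path, -3.4 kcal/mol, is lower than that on the Z-alkene path, -1.5 kcal/mol. The optimised structures also have barriers of their own. For these, the barrier in electronic energy above the reactant at its lowest located minimum at B3LYP-D3(BJ)/def2-SVP in the gas phase on the Z-alkene path, 20.5 kcal/mol, is lower than that on the E-alkene path, 28.6 kcal/mol.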